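Look at what sits on the reacting atoms in `C[C:1](=O)[O:7][C@H:9](C)[O:5]O>>C[CH:9]=[O:7].C[C:1](=O)[O:5]O`. Its class: steps of two public data sets, computed anew, in which bonds between the same elements form, break and change their order in the same pattern. Take C1: what does it carry? It is the carbonyl carbon of an acetyl group, bearing a methyl group and a doubly bonded oxygen, and its third neighbour is O7. O7 is the bridging oxygen of the ester, joining C1 to C9. And C9? That carbon bears one hydrogen, a methyl group, O7 and O5, four different neighbours, and it is drawn as a stereocentre. O5 is the inner oxygen of a hydroperoxy group: it carries a second oxygen, and that oxygen carries the hydrogen. The reactant, `CC(=O)O[C@H](C)OO`, is therefore an acetate ester with a hydroperoxy group on the same carbon as the ester oxygen.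

What has to change? Four bonds, among four labelled atoms. C1-O5 forms, a new bond from the acetyl carbon to the hydroperoxy oxygen. C1-O7 breaks, and the ester link is gone. C9-O5 breaks, and the hydroperoxy group leaves C9. C9-O7 rises to a double bond. The acetyl group passes from O7 to O5, and one molecule gives two, with every atom kept.

What is new on the right? The product `C[CH:9]=[O:7]` is acetaldehyde: C9 now bears its hydrogen, its methyl group and O7 as a carbonyl oxygen. The second product, `C[C:1](=O)[O:5]O`, is peracetic acid: C1 now bears its methyl group, its doubly bonded oxygen and O5, which keeps its oxygen-oxygen bond. And at the saddle point? There C1, O7, C9 and O5 form a ring of four atoms.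

The geometries come from B3LYP-D3(BJ)/def2-SVP; the barriers, electronic energies in the gas phase, count from the minimum at the reactant end of the path. -0.9 kcal/mol: by so much this step's barrier moves from B3LYP/def2-SVP, 51.8 kcal/mol, to B3LYP-D3(BJ)/def2-SVP, 50.9 kcal/mol. Eight of ten of the 112 steps of its class computed alike show a move between -1.5 kcal/mol and -0.1 kcal/mol, with a median of -0.7 kcal/mol: this step lies inside that span. For a next step of this class computed alike: add the class's median to the barrier at B3LYP/def2-SVP and allow for 0.8 kcal/mol: in eight of ten or more of these steps the sum lay that near the barrier at B3LYP-D3(BJ)/def2-SVP. For this step too the sum came within the allowance: 51.1 kcal/mol, 0.2 kcal/mol from its barrier at B3LYP-D3(BJ)/def2-SVP; with nothing added the two barriers lie 0.9 kcal/mol apart; this step is one of the 112 steps counted.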